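Which bonds have to be made and broken in `[CH:6]#[N+:3][S-:1].FC(F)(F)[N:7]=[CH2:8]>>FC(F)(F)[N:7]1[CH:6]=[N:3][S:1][CH2:8]1`? The step drawn here, read from left to right, is a 1,3-dipolar cycloaddition of a nitrile sulfide to an imine. You make two bonds: C6-N7 joins the carbon end of the nitrile sulfide to the imine nitrogen, and S1-C8 joins its sulfur end to the imine carbon. Do you break any bond outright? No pair of bonded atoms comes apart altogether. What do you start from? The nitrile sulfide is an open chain with S1 at one end, carrying a formal negative charge; N3 in the middle carries a formal positive charge, and C6 at the other end bears one hydrogen and a triple bond to N3. The imine has a double bond between N7 and C8; N7 bears the trifluoromethyl group, and C8 is a methylene end. What do you finish with? One neutral molecule, a five-membered ring, with both formal charges gone. And the multiple bonds? C6-N3 is a double bond on the product side, and N7-C8 drops to a single bond. The class is one in which two molecules become one; both reaction energies are taken between the separate, relaxed molecules of the two sides, the reactant side's energy being taken off the product side's; a single level serves throughout, B3LYP-D3(BJ)/def2-SVP in the gas phase, for geometries and harmonic frequencies too; 298.15 K, every species an ideal gas at 1 atm. A correction of +15.6 kcal/mol leads from this step's reaction energy of -45.9 kcal/mol in electronic energy to -30.3 kcal/mol in free energy. The entropy term alone comes to +12.4 kcal/mol: the product is one molecule where two moved and turned freely, and that motion is now vibration; zero-point energy and thermal enthalpy make up the other +3.2 kcal/mol of the correction. Taking every class together, over 22,021 computed steps in which two molecules become one, none larger than 28 non-hydrogen atoms, the median correction is +18.1 kcal/mol, four in five from +16.1 kcal/mol to +19.7 kcal/mol; a step of an unknown class can go by this: add 18.1 kcal/mol to its electronic reaction energy, give or take 2.0 kcal/mol. That margin comes from the classes counted, most of them cycloadditions, and does not hold for every class: many steps that join two molecules add only about 15 kcal/mol. The 69 steps counted for this class have their median correction at +17.5 kcal/mol, and four in five of the corrections lie between +15.9 kcal/mol and +18.8 kcal/mol; the step told here stands under that range. For a further step of the class: add 17.5 kcal/mol to its electronic reaction energy to obtain the one in free energy; margin 1.6 kcal/mol, that range's farthest reach from its median; the two margins come from how far the corrections scatter; the error of the level itself is in neither. On this step, by the count of molecules alone, -45.9 kcal/mol plus 18.1 kcal/mol gives -27.8 kcal/mol, 2.5 kcal/mol from the computed -30.3 kcal/mol: outside the count's margin of 2.0 kcal/mol. Worked with the class's median, -45.9 kcal/mol plus 17.5 kcal/mol comes to -28.4 kcal/mol, 1.9 kcal/mol from the computed -30.3 kcal/mol, outside the class's margin of 1.6 kcal/mol; of the two the class's rule lands nearer.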